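`C=[CH:5][O:2][CH2:1][NH:4]C#N`

A: What does changing the one group on N4 do to a four-membered transition state in which N4 itself swaps partners?

B: Show me the two reactants.

A: The cyano member is `C=[CH:5][O:2][CH2:1][NH:4]C#N`, the diaminomethyl member is `C=[CH:5][O:2][CH2:1][NH:4]C(N)N`. The whole step for the cyano member is `C=[CH:5][O:2][CH2:1][NH:4]C#N>>[O:2]=[CH2:1].C=[CH:5][NH:4]C#N`.

B: Then the varied group stands directly on a reacting atom. N4-C5 forms, C5-O2 breaks, C1-N4 breaks, and the atoms C1, O2, C5 and N4 make the ring. Formaldehyde is one product in both members. How high are the two barriers?

A: A convention comes in at this point: unless something else is named, an energy here is an electronic energy at B3LYP-D3/TZVP in the gas phase, and a barrier is counted from the reactant as the data set optimised it on its own. The energies are the RGD1 data set's own, at B3LYP-D3/TZVP; the set assigned each saddle point to its reaction with a trained classifier and reports no path followed from any of them at a DFT level; bond orders and charges are ours, at B3LYP-D3(BJ)/def2-SVP on the data set's geometries. The calculation gives this result: going from the diaminomethyl member to the cyano member raises the barrier in electronic energy at B3LYP-D3/TZVP in the gas phase (above the reactant as the data set optimised it on its own) by 13.2 kcal/mol, from 59.3 kcal/mol to 72.5 kcal/mol.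

B: N4 takes part in two of the three bonds. What about the new one, N4-C5?

A: At the saddle points the calculation finds that N4-C5 at the transition state of the cyano member, 1.77 Å, is longer than that bond at the transition state of the diaminomethyl member, 1.68 Å.

B: And the bond that C5 gives up in exchange, C5-O2?

A: There the calculation finds that C5-O2 at the transition state of the cyano member, 1.89 Å, is longer than that bond at the transition state of the diaminomethyl member, 1.70 Å.

B: How far has each bond changed, and on what scale?

A: On the scale: bond orders are Wiberg bond orders in the IAO basis, at B3LYP-D3(BJ)/def2-SVP on the data set's geometries. For the cyano member, C5-O2 and N4-C5 are about equally far along at the transition state of the cyano member, and N4-C5 is further along than C1-N4 at the transition state of the cyano member. For the diaminomethyl member, N4-C5 is further along than C1-N4 at the transition state of the diaminomethyl member, and at the transition state of the diaminomethyl member, C1-N4 is less advanced than C5-O2.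

B: And averaged over the three bonds?

A: By the calculation, the mean share of their change in bond order that the three forming and breaking bonds have made at the transition state of the cyano member, 45%, is larger than that at the transition state of the diaminomethyl member, 39%. By the same measure, the transition state of the cyano member is central, while the transition state of the diaminomethyl member is early.

B: How evenly do the three bonds change?

A: The calculation finds that the synchronicity at the transition state of the diaminomethyl member, 0.69, is smaller than that at the transition state of the cyano member, 0.75.

B: Where do the products stand in energy?

A: By the calculation, the reaction energy in electronic energy at B3LYP-D3/TZVP in the gas phase (between the molecules of the two sides, each as the data set optimised it on its own) for the cyano member, 11.8 kcal/mol, is lower than that for the diaminomethyl member, 16.2 kcal/mol.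

B: That leaves the other bond at N4, namely C1-N4. How long is it at each saddle point?

A: The calculation finds that C1-N4 at the transition state of the diaminomethyl member, 1.50 Å, is shorter than that bond at the transition state of the cyano member, 1.59 Å.

B: Does that distance go along with the barrier here?

A: In this pair the lower barrier in electronic energy at B3LYP-D3/TZVP in the gas phase goes with the shorter C1-N4 distance at the transition state.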